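How far along its path does the saddle point of this step lie, and does this step stand with the others of its class?

Let us start at the reactant end of the path, where every bond is still as drawn, and read the molecule atom by atom. The step is `COC(=O)O[C:2](=[CH2:9])[CH-:8][N+:6](C)=[CH2:3]>>COC(=O)O[C:2]1=[CH:8][N:6](C)[CH2:3][CH2:9]1`. The step drawn here, read from left to right, is a 1,5-electrocyclisation of a C-vinyl azomethine ylide.

Take the reactant chain from one end to the other. C9 is a methylene end, carrying two hydrogens and joined by a double bond to C2. C2 has no hydrogen; besides C9 it holds C8 by a single bond and an oxygen of the carbonate group, which ends in a methoxy group. C8 carries one hydrogen and the formal negative charge, and it stands between C2 and N6. N6 carries the formal positive charge and a methyl group, and a double bond joins it to C3. C3 is the second methylene end, with two hydrogens. So the chain runs C9, C2, C8, N6, C3, and both of its ends are methylene carbons with no substituent beyond hydrogen.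

Now the changes. One new bond forms, C3-C9, between those two ends, and it closes the ring. C2, C8, N6, C3 and C9 make up a five-membered ring in the product. No bond breaks outright, and the atoms on both sides of the arrow are the same. The other three changes are changes of order. C8-C2 rises to a double bond. N6-C3 drops to a single bond. C2-C9 drops to a single bond.

In the product `COC(=O)O[C:2]1=[CH:8][N:6](C)[CH2:3][CH2:9]1` the formal charges are gone. N6 is a neutral ring nitrogen that still carries its methyl group, bonded to C8 and C3. C8 keeps its one hydrogen and is now doubly bonded to C2. C2 keeps the carbonate group, so that group and the ring nitrogen stand on the two carbons of the new double bond. C3 and C9 are now neighbouring methylene groups in the ring. At the reacting atoms, then, the substituents are these: the carbonate oxygen on C2, the methyl group on N6, one hydrogen on C8, and hydrogens alone on C3 and C9.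

Energies are electronic, at B3LYP-D3(BJ)/def2-SVP in the gas phase, counted from the minimum at the reactant end of the path; how far a bond has come means the share made of its change in Wiberg bond order between the path's two ends. The barrier comes to 10.5 kcal/mol, the reaction energy to -36.7 kcal/mol. At the saddle point C3-C9 measures 2.42 Å (bond order 0.43). At the saddle point the forming bond has come 32% of its way; its class, 95 steps computed alike, has a median of 31%, with eight of ten from 30% to 33%: this step lies at the upper edge of that span, within a point of its end. Cut in two at their median reaction energy, -40.9 kcal/mol, these steps stand so: the more downhill half has its saddle points at a median of 31%, the other half at 32%: within a point of each other: in this class the two halves do not part; this step is of the less downhill half. Beside two other classes computed alike, from the most downhill on, each with its median reaction energy and the median of how far the bonds have come at its saddle points: this step's class, 95 steps: -40.9 kcal/mol, 31%; a concerted [3,3] rearrangement of an O-allylic thiono compound to the S-allylic thiolo compound, 38 steps: -10.3 kcal/mol, 43%; a retro-hetero-Diels-Alder loss of sulfur dioxide from a sultine to a diene, 85 steps: +7.3 kcal/mol, 55%. Within 2 points of the median of this step's class: there lie eight of ten or more of its steps, and so much a next step of the class has to allow for.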